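`CC1(C)C[C@H:6]2[C:3](=O)[O:2][C@@H:9]1[CH:7]=[CH:4]2`

Three two-atom bridges join C6 and C9 in the bicyclic lactone `CC1(C)C[C@@H:6]2[CH:4]=[CH:7][C@H:9]1[O:2][C:3]2=O`: the lactone unit with its carbonyl carbon C3 and ring oxygen O2, the alkene unit C4 and C7, and a methylene carbon bonded to a carbon with two methyl groups. C3 is bonded to C6, and O2 is bonded to C9. The reaction as drawn is `CC1(C)C[C@H:6]2[C:3](=O)[O:2][C@@H:9]1[CH:7]=[CH:4]2>>O=[C:3]=[O:2].CC1(C)C[CH:6]=[CH:4][CH:7]=[CH:9]1`. The step drawn here, read from left to right, is a retro-Diels-Alder loss of carbon dioxide from the bicyclic adduct of a 2-pyrone and an alkene. Two bonds break, C6-C3 and C9-O2, and the lactone unit leaves as `O=[C:3]=[O:2]`, in which O2-C3 rises to a double bond. In the remaining carbon framework, C6-C4 rises to a double bond, C7-C9 rises to a double bond, and C4-C7 drops to a single bond. The six-membered ring that remains belongs to the diene `CC1(C)C=CC=CC1`.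

How high is the saddle point between these two ends? How does its height change with the kind of energy quoted, and with the point from which it is counted? Where does the step lead?

Throughout, read every energy as electronic energy at ωB97M-V/def2-TZVP on geometries from B3LYP-D3(BJ)/def2-SVP in the gas phase unless the sentence names something else, and every barrier as measured from the reactant at its lowest located minimum. The calculation finds a barrier of 39.1 kcal/mol in electronic energy above the reactant at its lowest located minimum at ωB97M-V/def2-TZVP//B3LYP-D3(BJ)/def2-SVP in the gas phase for this step.

Zero-point energy is the vibrational energy that a molecule keeps even in its lowest quantum state. With this term included, the step has a barrier of 36.6 kcal/mol in electronic energy with zero-point energy above the reactant at its lowest located minimum at ωB97M-V/def2-TZVP//B3LYP-D3(BJ)/def2-SVP in the gas phase. Expressed as a shift, the barrier, counted from the reactant at its lowest located minimum, falls by 2.5 kcal/mol when electronic energy with zero-point energy takes the place of electronic energy at B3LYP-D3(BJ)/def2-SVP in the gas phase.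

Enthalpy is the next kind of energy, and it places the step at a barrier of 37.0 kcal/mol in enthalpy above the reactant at its lowest located minimum at ωB97M-V/def2-TZVP//B3LYP-D3(BJ)/def2-SVP in the gas phase. As a shift, the barrier, counted from the reactant at its lowest located minimum, falls by 2.1 kcal/mol when enthalpy takes the place of electronic energy at B3LYP-D3(BJ)/def2-SVP in the gas phase.

Free energy comes next, and the harmonic treatment gives a barrier of 36.1 kcal/mol in free energy (harmonic, 1 atm) above the reactant at its lowest located minimum at ωB97M-V/def2-TZVP//B3LYP-D3(BJ)/def2-SVP in the gas phase. In shift form, the barrier, counted from the reactant at its lowest located minimum, falls by 3.0 kcal/mol when free energy (harmonic, 1 atm) takes the place of electronic energy at B3LYP-D3(BJ)/def2-SVP in the gas phase.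

The treatment of the low modes enters with a barrier of 36.2 kcal/mol in free energy (low modes after Grimme, 1 atm) above the reactant at its lowest located minimum at ωB97M-V/def2-TZVP//B3LYP-D3(BJ)/def2-SVP in the gas phase. Here the shift reads differently: the barrier, counted from the reactant at its lowest located minimum, falls by 2.9 kcal/mol when free energy (low modes after Grimme, 1 atm) takes the place of electronic energy at B3LYP-D3(BJ)/def2-SVP in the gas phase.

The standard state is the last term to vary. The harmonic treatment then gives a barrier of 36.1 kcal/mol in free energy (harmonic, 1 M) above the reactant at its lowest located minimum at ωB97M-V/def2-TZVP//B3LYP-D3(BJ)/def2-SVP in the gas phase. The Grimme treatment of the low modes gives a barrier of 36.2 kcal/mol in free energy (low modes after Grimme, 1 M) above the reactant at its lowest located minimum at ωB97M-V/def2-TZVP//B3LYP-D3(BJ)/def2-SVP in the gas phase.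

The reactant is one molecule, and the count begins at a minimum of that molecule. Another starting point is the minimum at the reactant end of the path, and from there the step has a barrier of 39.1 kcal/mol in electronic energy above the minimum at the reactant end of the path at ωB97M-V/def2-TZVP//B3LYP-D3(BJ)/def2-SVP in the gas phase.

The step shows a reaction energy of -7.7 kcal/mol in electronic energy between the minima at the two ends of the path at B3LYP-D3(BJ)/def2-SVP in the gas phase. The step has a reaction energy of -4.6 kcal/mol in electronic energy between the minima at the two ends of the path at ωB97M-V/def2-TZVP//B3LYP-D3(BJ)/def2-SVP in the gas phase.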